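`C[C@@H:2]1[N:6]=[N:3][CH2:5][CH:8]=[C:7]1Oc1ccccc1`

Two bonds have to be broken, C2-N6 and C5-N3, and four others change their order, C2-C7, C8-C5, N3-N6 and C7-C8, in the reaction `C[C@@H:2]1[N:6]=[N:3][CH2:5][CH:8]=[C:7]1Oc1ccccc1>>C/[CH:2]=[C:7](/Oc1ccccc1)[CH:8]=[CH2:5].[N:6]#[N:3]`. As drawn, from left to right, this step is a retro-Diels-Alder loss of dinitrogen from a 3,6-dihydropyridazine to a diene.

The core of the reactant `C[C@@H:2]1[N:6]=[N:3][CH2:5][CH:8]=[C:7]1Oc1ccccc1` is a single six-membered ring, and its ring atoms run in the sequence C2, N6, N3, C5, C8, C7 and back to C2. The two nitrogen atoms are adjacent and joined by a double bond, N3-N6, and the ring holds a second double bond between C7 and C8. C2 is a stereocentre: it bears a methyl group and one hydrogen, and its ring bonds go to N6 and C7. C5 is a methylene carbon between N3 and C8. C8 bears one hydrogen. C7 bears the phenoxy group through its oxygen atom, and the phenyl ring of that group is untouched by the change. Each nitrogen atom thus has one bond to a ring carbon, N6 to C2 and N3 to C5, and these are the two bonds that break, which opens the ring at both ends of the nitrogen pair. No carbon-carbon bond breaks. C2-C7 rises to a double bond, C8-C5 rises to a double bond, C7-C8 drops to a single bond, and N3-N6 rises to a triple bond.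

The products are dinitrogen `N#N` and the open-chain diene `[CH2:5]=[CH:8]/[C:7](=[CH:2]\C)Oc1ccccc1`. In the diene, C5 is a methylene end, C2 is no longer a stereocentre, and the new C2-C7 double bond is drawn with its methyl group trans to the phenoxy oxygen on C7.

Counted from the reactant at its lowest located minimum; in this class one molecule passes through the saddle point; all at B3LYP-D3(BJ)/def2-SVP in the gas phase, the geometries and harmonic frequencies too. Added here is the change in zero-point energy, the energy that a molecule's vibrations keep even at absolute zero. 12.3 kcal/mol in electronic energy, 10.2 kcal/mol with zero-point energy: a correction of -2.1 kcal/mol. In the 337 reactions counted for this class the median correction is -1.8 kcal/mol, four in five from -2.0 kcal/mol to -1.6 kcal/mol. Taking 1.8 kcal/mol off the electronic barrier of each of these reactions gave the one with zero-point energy to within 0.2 kcal/mol in at least four cases in five: the margin to keep. 12.3 kcal/mol less 1.8 kcal/mol leaves 10.5 kcal/mol; computed: 10.2 kcal/mol; the gap, 0.3 kcal/mol, lies outside the margin.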